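One group is swapped between the two dienophiles and nothing else: the methylthio group of `[CH2:9]=[C:7](SC)C(=O)OC` stands where the ethyl group of `[CH2:9]=[C:7](CC)C(=O)OC` stands, on C7, next to the ester group. The diene is `C1=CCC=C1` in both cases. The methylthio case, with the reacting atoms labelled, runs `C1[CH:6]=[CH:4][CH:5]=[CH:8]1.COC(=O)[C:7](SC)=[CH2:9]>>COC(=O)[C@@:7]1(SC)[C@@H:8]2C[C@@H:6]([CH:4]=[CH:5]2)[CH2:9]1`; the ethyl case is drawn the same way, with its own group on C7.

Read the drawing atom by atom. The diene offers its two ends, C6 and C8, and the dienophile offers C9 and C7. Two bonds form, C6-C9 and C8-C7. C4-C5 rises to a double bond, while C6-C4, C5-C8 and C9-C7 each drop to a single bond. C9 is a plain methylene end with no group on it, and it is the neighbour of C7. C7 carries the ester group and the changed group. The change sits right on an atom that gains a bond, in C8-C7.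

What does the swap do to the barrier? Does it reach both new bonds alike, or does the bond at C7 answer on its own? Does anything shift in the charge on C7?

Energies come first. The level is ωB97M-V/def2-TZVP//B3LYP-D3(BJ)/def2-SVP in the gas phase, the energies are given in electronic energy and a barrier is counted from the separated molecules, unless something else is named. In the calculation, going from the ethyl member to the methylthio member lowers the barrier in electronic energy above the separated molecules at ωB97M-V/def2-TZVP//B3LYP-D3(BJ)/def2-SVP in the gas phase by 3.3 kcal/mol, from 14.6 kcal/mol to 11.3 kcal/mol.

Now to the transition states, one bond at a time. By bond order is meant the Wiberg bond order in the IAO basis, by charge the IAO charge, at B3LYP-D3(BJ)/def2-SVP. Start with C8-C7, the bond that closes on the carbon carrying the changed group. Here C8-C7 at the transition state of the methylthio member, 2.53 Å, is longer than that bond at the transition state of the ethyl member, 2.45 Å. Then comes C6-C9, at the methylene end of the dienophile: C6-C9 at the transition state of the methylthio member, 2.02 Å, is shorter than that bond at the transition state of the ethyl member, 2.06 Å.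

How do the two bonds stand against each other inside one member? Inside each, at the transition state of the methylthio member, C6-C9 is further along than C8-C7, while at the transition state of the ethyl member, C8-C7 is less advanced than C6-C9. Where do these structures lie along the path? The transition state is early in both members.

Next, the carbon that carries the group. The charge on C7 at the transition state of the methylthio member, -0.20 e, is more negative than that at the transition state of the ethyl member, -0.07 e. Over at the other reacting carbons, the two members are about the same in the charge on C6, the charge on C8 and the charge on C9, all at the transition state.

The step ends at `COC(=O)[C@]1(SC)C[C@@H]2C=C[C@H]1C2` for the methylthio group and `CC[C@]1(C(=O)OC)C[C@H]2C=C[C@@H]1C2` for the ethyl group, each with both new bonds in place. For the energy of these two end points, the reaction energy in electronic energy between the separate, relaxed molecules of the two sides at ωB97M-V/def2-TZVP//B3LYP-D3(BJ)/def2-SVP in the gas phase for the ethyl member, -29.2 kcal/mol, is higher than that for the methylthio member, -31.9 kcal/mol. One more pair of barriers stands beside the first: the barrier in electronic energy above the separated molecules at B3LYP-D3(BJ)/def2-SVP in the gas phase for the methylthio member, 5.8 kcal/mol, is lower than that for the ethyl member, 8.7 kcal/mol.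

Does the barrier go along with the C8-C7 distance at the transition state?

In this pair the lower barrier in electronic energy above the separated molecules at ωB97M-V/def2-TZVP//B3LYP-D3(BJ)/def2-SVP in the gas phase goes with the longer C8-C7 distance at the transition state.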